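Of the two new bonds that close this ring, which one comes first? The reaction as drawn is `CC(C)/[CH:7]=[S+:5]/[O-:9].CO/[CH:8]=[CH:2]\C>>CO[C@@H:8]1[O:9][S:5][C@H:7](C(C)C)[C@@H:2]1C`. As drawn, from left to right, this step is a 1,3-dipolar cycloaddition of a sulfine (a thiocarbonyl oxide) to an alkene. This sulfine has two forms, and this step starts from the one with the larger group on carbon across from the oxygen; its barrier and reaction energy count from that form alone. Partner A is `CC(C)/[CH:7]=[S+:5]/[O-:9]`, which bears S5, C7 and O9, and partner B is `C/[CH:2]=[CH:8]\OC`, which bears C2 and C8.

Two bonds form: C7-C2 and O9-C8. C7 carries a hydrogen and the isopropyl group and is joined to S5, while O9 is the other atom on S5. On the alkene, C2 carries the methyl group and C8 the methoxy group. In the product, S5 sits between O9 and C7 in a five-membered ring completed by C2 and C8, and the product holds every atom of both partners. C7-S5 and C2-C8 each drop to a single bond. Two questions stay open from the drawing. Does the path pass through an intermediate, and do the new bonds grow at one pace?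

The saddle point is the endo one, its reacting atoms forming a ring of five atoms, and the optimised structure has lengths of 2.17 Å for C7-C2 and 2.42 Å for O9-C8 at the transition state. The same bonds finish as C7-C2 measuring 1.55 Å at the product end of the path and O9-C8 measuring 1.43 Å.

Which of them has come further? Charges are IAO charges and bond orders are Wiberg bond orders in the IAO basis, at B3LYP-D3(BJ)/def2-SVP. The calculation assigns C7-C2 with a bond order of 0.41 at the transition state and O9-C8 with a bond order of 0.21. C7-C2 has made 42% of its change in bond order, and O9-C8 has made 22% of its change in bond order. At the transition state, C7-C2 is further along than O9-C8. As for the sequence, along the path C7-C2 changes before O9-C8. Along the path the bonds change in one stage. The two forming bonds have made 32% of their change in bond order on average at the transition state, and the saddle point is early. Among the bonds already in place, the computed structure has C7-S5 with a bond order of 1.29 at the transition state, C2-C8 with a bond order of 1.43 and S5-O9 with a bond order of 1.11.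

Which partner gives up electrons on the way to this point? The orbitals offer two pairings, and the gap from the HOMO of partner A to the LUMO of partner B at B3LYP-D3(BJ)/def2-SVP, 7.6 eV, is larger than the gap from the HOMO of partner B to the LUMO of partner A at B3LYP-D3(BJ)/def2-SVP, 3.9 eV. In the computed structure, partner B has given up 0.21 e of charge at the transition state, and partner A has taken up 0.21 e of charge at the transition state.

How high is the climb? What follows is electronic energy at ωB97M-V/def2-TZVP on geometries from B3LYP-D3(BJ)/def2-SVP in the gas phase, with each barrier counted from the separated molecules, wherever nothing else is named. For this step the calculation gives a barrier of 14.7 kcal/mol above the separated molecules, in electronic energy at ωB97M-V/def2-TZVP//B3LYP-D3(BJ)/def2-SVP in the gas phase.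

What does it cost to bend each partner into shape? Here the computed energies are split by partner, and the electronic distortion energy of partner B at B3LYP-D3(BJ)/def2-SVP in the gas phase, 8.4 kcal/mol, is smaller than that of partner A, 16.1 kcal/mol. In the same analysis, the 16.1 kcal/mol of electronic energy to distort partner A, the 8.4 kcal/mol of electronic energy to distort partner B and the electronic interaction energy of -21.8 kcal/mol between them add up to the barrier of 2.7 kcal/mol in electronic energy above the separated molecules at B3LYP-D3(BJ)/def2-SVP in the gas phase.

Where does the step end? The calculation closes it with a reaction energy that comes to -39.2 kcal/mol between the separate, relaxed molecules of the two sides, in electronic energy at ωB97M-V/def2-TZVP//B3LYP-D3(BJ)/def2-SVP in the gas phase.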